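In `C/[N:6]=[C:5](\C)[CH-:2][N+:9]#[C:4]c1cccc([N+](=O)[O-])c1>>C[n:6]1[c:5](C)[cH:2][n:9][c:4]1-c1cccc([N+](=O)[O-])c1` one new bond has to be made, C4-N6, and no bond has to be broken outright. The other changes are changes of order along the chain: C2-C5 rises to a double bond, C5-N6 drops to a single bond, and C4-N9 drops from a triple to a double bond.

Now read the starting material `C/[N:6]=[C:5](\C)[CH-:2][N+:9]#[C:4]c1cccc([N+](=O)[O-])c1` atom by atom. N6 carries a methyl group and is double-bonded to C5. C5 carries the second methyl group and is joined to C2. C2 is a CH carbon with the formal negative charge. It is joined to N9, which bears the formal positive charge and a triple bond to C4. C4 carries a phenyl ring with a nitro group in the meta position. So this is a nitrile ylide with an imine attached at its carbon end, and the two formal charges cancel.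

The chain N6, C5, C2, N9, C4 has five atoms, and its two ends are unbonded. Across C5-N6 the two methyl groups are drawn cis, so the methyl on N6 stands trans to C2. That leaves the open side of N6 on the same side of the double bond as C2, which is what a five-membered ring needs.

With curved arrows, three electron pairs shift: the pair on C2 goes into C2-C5, the double-bond pair of C5-N6 goes to make C4-N6, and one pair of C4-N9 ends as a lone pair on N9. The product `Cc1cnc(-c2cccc([N+](=O)[O-])c2)n1C` is a neutral imidazole with both formal charges gone. Nothing leaves and nothing comes in, so the step is an isomerisation.

How high is the barrier to closing C4-N6?

Energies are electronic, at B3LYP-D3(BJ)/def2-SVP; the barrier is counted from the minimum at the reactant end of the path; each number in a solvent rests on single points at the gas-phase geometries and is set against the gas phase; 0.5 kcal/mol or less counts as about the same.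

For this closure the calculation finds a barrier of 1.4 kcal/mol in the gas phase.

The phenyl ring and its nitro group stay on C4 from one end of the step to the other.

For acetonitrile, the conductor-like model raises the barrier by 0.8 kcal/mol; SMD raises it by 1.0 kcal/mol.

The two methyl groups likewise stay on N6 and C5.

For toluene, the conductor-like model raises the barrier by 0.4 kcal/mol; SMD raises it by 0.6 kcal/mol: the first counts as about the same as in the gas phase.

Between the two solvents in the conductor-like model the barrier differs by 0.4 kcal/mol, which counts as about the same.

By charge is meant the IAO charge.

The labelled atoms are, as drawn, C2, C4, C5, N6 and N9, the five atoms of the chain: C4-N6 forms, C2-C5 rises to a double bond, C4-N9 drops from a triple to a double bond, and C5-N6 drops to a single bond.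

At the transition state the labelled atoms bear 0.16 e more charge, signs aside, than at the reactant end of the path.

Take 100 steps computed alike whose labelled atoms bear over 0.10 e more charge, signs aside, at the transition state: acetonitrile in the conductor-like model lowers the barrier in 62 of them, leaves it about the same in 21 and raises it in 17; this step is among the 17 with the higher barrier; in SMD acetonitrile raises this step's barrier.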